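The ring of atoms in which the bonds change can be read from the reaction as drawn: `C/[N+:5]([CH2-:3])=[CH:4]/c1ccccc1.C1[CH:8]=[CH:6]1>>C[N:5]1[CH2:3][C@H:6]2C[C@H:8]2[C@@H:4]1c1ccccc1`. At the transition state that ring has five atoms: C3, N5 and C4 from the azomethine ylide, C8 and C6 from cyclopropene; the shape is endo. Take the ylide. N5 carries a methyl group and stands between two carbons: C3, a methylene end drawn with a formal negative charge, and C4, which bears the phenyl ring and a double bond to N5. N5 itself is drawn with the formal positive charge. So C3, N5 and C4 make a chain with a carbon at each end, and those ends are where new bonds can start. The other reactant is cyclopropene, a three-membered ring of one methylene carbon and the two alkene carbons C6 and C8. Their double bond is the site of attack. Two bonds form, C4-C8 and C3-C6, and they tie the ends of the chain to the alkene carbons. C4-N5 drops to a single bond, and C8-C6 drops to a single bond. The drawn charges on N5 and C3 are gone in the product, `C[N:5]1[CH2:3][C@H:6]2C[C@H:8]2[C@@H:4]1c1ccccc1`. There N5 keeps its methyl group and stands in a five-membered ring. That ring shares C6 and C8 with the three-membered ring, which keeps its methylene carbon, so the product has two fused rings. C4 keeps the phenyl ring, and C4, C6 and C8 are stereocentres as drawn.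

Each number in a solvent rests on single points at the gas-phase geometries, in electronic energy at B3LYP-D3(BJ)/def2-SVP, and is set against the gas phase; the barrier is counted from the complex of the two partners; up to 0.5 kcal/mol counts as about the same. The saddle point in question is the endo one, with C4-C8 and C3-C6 forming. For this step the calculation gives a barrier of 1.6 kcal/mol in the gas phase. The phenyl ring on C4 and the methyl group on N5 stand outside the ring of reacting atoms at the saddle point. With the conductor-like model, acetonitrile raises the barrier by 0.2 kcal/mol; toluene raises it by 0.1 kcal/mol: both count as about the same as in the gas phase. With SMD, acetonitrile raises the barrier by 0.3 kcal/mol; toluene raises it by 0.2 kcal/mol: both count as about the same as in the gas phase. The conductor-like model and SMD lie within 0.5 kcal/mol of each other in the barrier, for each solvent. The charges are IAO charges. The labelled atoms are C3, the methylene end of the ylide, N5, its nitrogen, C4, its phenyl-bearing carbon, and C6 and C8, the alkene carbons of cyclopropene; C4-C8 and C3-C6 form, and C4-N5 and C8-C6 drop to a single bond. Signs aside, the labelled atoms bear about as much charge at the transition state as at the reactant end of the path. Take 100 steps computed alike whose labelled atoms bear about as much charge, signs aside, at the transition state: acetonitrile in the conductor-like model lowers the barrier in 51 of them, leaves it about the same in 33 and raises it in 16; this step is among the 33 with about the same barrier; in SMD acetonitrile leaves this step's barrier about the same.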